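Look at the reactant as it is drawn, `C[N:8](C)[CH:6](C)[CH2:7][O:4]N`, and read the groups off one by one. C6 and C7 are joined to each other. C6 carries a methyl group, one hydrogen and the nitrogen N8, which bears two methyl groups of its own. C7 is a methylene carbon, and it carries the oxygen O4, which in turn is bonded to an amino nitrogen. Now look at the product, `C[N:8](C)[CH2:7][CH:6](C)[O:4]N`. What is different? The two groups have swapped places. N8 now sits on the methylene carbon and O4 on the carbon with the methyl group. Go through the bonds. C7-N8 forms and C6-O4 forms. C7-O4 breaks and C6-N8 breaks. The reacting atoms C6, C7, N8 and O4 make up a ring of four atoms at the transition state.

What would you say about the course of this swap with nothing but the drawings before you? A forecaster who saw only the structures tried it. The forecaster reasoned that the oxygen on C7 could leave readily, which is mistaken since an unactivated aminooxy group is a poor leaving group, and that the lone pair on N8 could bridge across toward C7. It reasoned that C6-N8 should start to stretch during this bridging, since the nitrogen must end up on C7 alone. The forecaster thought that O4 would swing over to C6 only afterwards, so C6-N8 was expected to change before C6-O4. The path should therefore read as two stages through one saddle point, in the forecaster's view. The forecaster expected the transition state to be central, since neither end of the path should be strongly preferred. For the barrier it reasoned that four bonds reorganising at once and charge separation should make the climb costly, yet it expected a cost below that of a fully synchronous double migration.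

Now follow the path itself. Two conventions are needed before you go on. On the energies: barriers are counted from the minimum at the reactant end of the path; unless something else is named they are given in electronic energy, in the gas phase, at B3LYP-D3(BJ)/def2-SVP. And on the bonds, by bond order is meant the Wiberg bond order in the IAO basis.

Start on the reactant side and keep your eye on C7, the carbon that is giving up its oxygen. In the calculation, at 26% of the stretch of the path in which the bonds change the electronic energy at B3LYP-D3(BJ)/def2-SVP in the gas phase is 63.6 kcal/mol above the minimum at the reactant end of the path, with C7-N8 at 1.89 Å (bond order 0.34), C6-O4 at 2.48 Å (0.02), C7-O4 at 2.04 Å (0.51), C6-N8 at 1.52 Å (0.88). Next, turn your attention to C6 and go over to the product side of the path. There, at 73% of that stretch the energy is 62.6 kcal/mol, with C7-N8 at 1.50 Å (bond order 0.90), C6-O4 at 2.07 Å (0.48), C7-O4 at 2.46 Å (0.02), C6-N8 at 1.92 Å (0.30).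

Where does the top lie between these two points? The transition state comes at 50% of the stretch of the path in which the bonds change. On its position, the blind forecast that the transition state would be central holds: judged by how far the bond changes have come, the transition state is central.

Do the four bonds change together or one after the other? As for the two bonds to oxygen, along the path C7-O4 changes before C6-O4. For the two bonds to nitrogen, along the path C7-N8 changes before C6-N8. What about the pair at C6? The blind forecast that C6-N8 would change before C6-O4 along the path has the numbers leaning in its favour: the bond orders put C6-N8 ahead, though not by enough on every measure for a firm call. Regarding the number of stages: the forecast that the path would run in two stages does not hold: along the path the bonds change in one stage.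

How high is the climb? The calculation finds a barrier in electronic energy above the minimum at the reactant end of the path at B3LYP-D3(BJ)/def2-SVP in the gas phase that comes to 78.5 kcal/mol. On the same geometries, the second level yields a barrier in electronic energy above the minimum at the reactant end of the path at ωB97M-V/def2-TZVP//B3LYP-D3(BJ)/def2-SVP in the gas phase that comes to 75.0 kcal/mol. Set against the computed height, the blind forecast of 35.0 kcal/mol for the barrier in electronic energy above the minimum at the reactant end of the path at B3LYP-D3(BJ)/def2-SVP in the gas phase was 43.5 kcal/mol too low.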